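How close can a forecast made from the drawing alone come to the barrier and the transition state of this step?

Start with what the forecaster could see, and what it could not. It saw the structures, the bonds that change, the level, the medium and the question; it saw no number from the calculation. Here is the step as drawn: `C[Si](C)(C)c1cc[c:5]([C:1](=O)[N:3]=[N+:9]=[N-:2])cc1>>C[Si](C)(C)c1cc[c:5]([N:3]=[C:1]=O)cc1.[N:9]#[N:2]`. The step drawn here, read from left to right, is a Curtius rearrangement.

In the drawing, ring carbon C5 carries the carbonyl carbon C1, and C1 carries the azide chain, which runs through N3 and N9 to N2. A trimethylsilyl group stands on the ring carbon para to C5. On the right-hand side C5 is bonded to N3, C1 sits between N3 and the oxygen, and N9 and N2 have left as dinitrogen. So C5-N3 forms, while C5-C1 and N3-N9 break.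

The forecaster reasoned that the migration and the loss of dinitrogen would occur in one transition state in which C5 would bridge C1 and N3. It thought the main cost would lie in breaking N3-N9 and stretching C5-C1. The para trimethylsilyl group should ease the migration only slightly. The forecaster reasoned that an azide of this kind should keep at room temperature and should rearrange on modest heating. The forecaster concluded that the barrier would have to suit that behaviour. For the saddle point the forecaster expected C5-C1 to be stretched past a single bond and still bonded. It expected C5-N3 to be forming and still long. The migrating carbon should sit roughly midway between its two partners. The forecaster reasoned that the bond orders would change in a balanced way, so the transition state would be central.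

Now the calculation. Unless something else is named, an energy here is an electronic energy at ωB97M-V/def2-TZVP on geometries from B3LYP-D3(BJ)/def2-SVP in the gas phase, and a barrier is counted from the reactant at its lowest located minimum. Between the two sides of the step stands a reaction energy in electronic energy between the separate, relaxed molecules of the two sides at ωB97M-V/def2-TZVP//B3LYP-D3(BJ)/def2-SVP in the gas phase that comes to -53.1 kcal/mol. For the climb to the saddle point, on the geometries optimised at B3LYP-D3(BJ)/def2-SVP, the saddle point's and those of the minima on both sides, the barrier in electronic energy above the reactant at its lowest located minimum in the gas phase comes to 40.9 kcal/mol at B3LYP-D3(BJ)/def2-SVP, 35.3 kcal/mol at B3LYP/6-31G(d), 35.7 kcal/mol at ωB97X-D/6-311+G(d,p), 43.2 kcal/mol at ωB97X-D/def2-SVP and 31.8 kcal/mol at ωB97M-V/def2-TZVP. The blind forecast of 28.0 kcal/mol for the barrier in electronic energy above the reactant at its lowest located minimum at ωB97M-V/def2-TZVP//B3LYP-D3(BJ)/def2-SVP in the gas phase lies 3.8 kcal/mol under the calculated value.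

That saddle point has a single imaginary frequency of 581i cm-1, and the path runs in one stage. Which bonds carry that motion? N3-N9 makes up 70% of the stretching of the three forming and breaking bonds in the imaginary mode, C5-N3 makes up 28% of the stretching of the three forming and breaking bonds in the imaginary mode and C5-C1 makes up 2% of the stretching of the three forming and breaking bonds in the imaginary mode.

Next comes the geometry. The bond that breaks away from the ring begins as C5-C1 measuring 1.48 Å at the reactant end of the path and stands as C5-C1 measuring 1.56 Å at the transition state. The forecast of 1.80 Å for C5-C1 is 0.24 Å longer than the calculated value. The new bond from the ring to nitrogen ends as C5-N3 measuring 1.39 Å at the product end of the path and stands as C5-N3 measuring 2.12 Å at the transition state. On this distance, the forecast of 1.95 Å for C5-N3 is 0.17 Å shorter than the calculated value. The third bond, the link between the two azide nitrogens, opens as N3-N9 measuring 1.24 Å at the reactant end of the path and comes to N3-N9 measuring 1.76 Å at the transition state.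

How far has each bond come? By bond order is meant the Wiberg bond order in the IAO basis, by charge the IAO charge, at B3LYP-D3(BJ)/def2-SVP. The saddle point carries C5-N3 with a bond order of 0.18 at the transition state, C5-C1 with a bond order of 0.80 and N3-N9 with a bond order of 0.52. Bond by bond, C5-N3 has covered 16% of the way to its product bond order, and C5-C1 has covered 21% of the way to its product bond order. N3-N9 has covered 64% of the way to its product bond order. The three forming and breaking bonds have made 34% of their change in bond order on average. On the look of the saddle point as a whole, the blind forecast that the transition state would be central does not hold: the saddle point is early.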